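In `COc1ccc([C:6]#[CH:3])cc1.C[BH:1]C>>COc1ccc(/[CH:6]=[CH:3]/[B:1](C)C)cc1`, the alkyne carbon C6 carries a benzene ring with a methoxy group para to the alkyne, and C3 is the terminal carbon with its one hydrogen. B1 carries two methyl groups and H1. Two bonds form, C3-B1 and C6-H1, and one breaks, B1-H1. C3-C6 is drawn triple on the left and double on the right. In the product, boron stands on the terminal carbon C3, and the former H1 stands on C6 next to the ring. The step drawn here, read from left to right, is a hydroboration of an alkyne by a free monomeric borane, boron and hydrogen adding to one side over four centres.

The saddle point and the minima on both sides were optimised at B3LYP-D3(BJ)/def2-SVP in the gas phase, and each further level is a single point on those structures. How high is the barrier over the separated molecules? What does each further level do to it? Where does the saddle point stand against the complex of the two partners? And what is the energy of the whole step at each level?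

What follows is electronic energy at B3LYP-D3(BJ)/def2-SVP in the gas phase, with each barrier counted from the separated molecules, wherever nothing else is named. Two further levels stand on these structures. The basis set comes first. Set against B3LYP-D3(BJ)/def2-SVP, B3LYP-D3(BJ)/def2-TZVP//B3LYP-D3(BJ)/def2-SVP raises the barrier, counted from the separated molecules, by 3.6 kcal/mol; both barriers are in electronic energy in the gas phase. The next level has a different functional on that same basis set. Set against B3LYP-D3(BJ)/def2-SVP, ωB97M-V/def2-TZVP//B3LYP-D3(BJ)/def2-SVP raises the barrier, counted from the separated molecules, by 1.5 kcal/mol; both barriers are in electronic energy in the gas phase. The barriers themselves come in the same order of levels, starting from the geometry's own: keeping the structures of the saddle point and of the minima on both sides as B3LYP-D3(BJ)/def2-SVP gave them, the barrier in electronic energy above the separated molecules in the gas phase is 0.8 kcal/mol at B3LYP-D3(BJ)/def2-SVP, 4.4 kcal/mol at B3LYP-D3(BJ)/def2-TZVP and 2.3 kcal/mol at ωB97M-V/def2-TZVP.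

Now the energy of the whole step, in that same order of levels. The calculation arrives at a -56.0 kcal/mol reaction energy at B3LYP-D3(BJ)/def2-SVP in the gas phase, in electronic energy, between the separate, relaxed molecules of the two sides. Next comes a -51.6 kcal/mol reaction energy at B3LYP-D3(BJ)/def2-TZVP//B3LYP-D3(BJ)/def2-SVP in the gas phase, in electronic energy, between the separate, relaxed molecules of the two sides. The last entry is a -51.7 kcal/mol reaction energy at ωB97M-V/def2-TZVP//B3LYP-D3(BJ)/def2-SVP in the gas phase, in electronic energy, between the separate, relaxed molecules of the two sides.

The last question concerns the saddle point once more. The optimised structures give a 5.8 kcal/mol barrier at B3LYP-D3(BJ)/def2-SVP in the gas phase, in electronic energy, above the complex of the two partners. Counted from the complex of the two partners the barrier in electronic energy at B3LYP-D3(BJ)/def2-SVP in the gas phase is 5.0 kcal/mol higher than counted from the separated molecules. The depth of the complex is no sharp number here: in a double-zeta basis close partners borrow each other's basis functions, and that lowers both the complex and the transition state by a few kcal/mol against the separated molecules.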